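`C[C@@H:3](c1ccc([N+](=O)[O-])cc1)[CH2:6][O:2][CH:8]=[O:4]>>C[C:3](c1ccc([N+](=O)[O-])cc1)=[CH2:6].[O:2]=[CH:8][OH:4]`

`C[C@H:3](F)[CH2:6][O:2][CH:8]=[O:4]>>C[C:3](F)=[CH2:6].[O:2]=[CH:8][OH:4]`

Read from left to right, both reactions drawn here are of one class: each is an ester pyrolysis (syn elimination of an acid from a carboxylic or carbonic ester).

The two structures differ at a single position: C3 carries a 4-nitrophenyl group in the 4-nitrophenyl member and a fluorine atom in the fluoro member. Everything else in the two reactants is common to both. Each is a formate ester: C3 also bears a methyl group and the hydrogen H3, and it is bonded to the methylene carbon C6; C6 is bonded to the ester oxygen O2, O2 to the formyl carbon C8, and C8 carries the carbonyl oxygen O4. In both reactions the H3-C3 bond breaks, the H3-O4 bond forms, and the C6-O2 bond breaks as well. C3-C6 rises to a double bond, O2-C8 rises to a double bond, and C8-O4 drops to a single bond. At the transition state of each member the reacting atoms H3, C3, C6, O2, C8 and O4 form a ring of six atoms. The changed group sits directly on C3, a reacting atom: C3 gives up H3 and becomes one end of the new double bond. In the fluoro member the fluorine atom is bonded to C3 itself; in the 4-nitrophenyl member a ring carbon is bonded to C3, and the nitro group stands para to C3 on that ring. Each reaction gives two products. One is formic acid, with O2 now the carbonyl oxygen on C8 and the former H3 on O4. The other is a propene with C6 as its methylene end and C3 as its central carbon, still holding the methyl group and the 4-nitrophenyl group or the fluorine atom.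

Each structure is the one optimised at B3LYP-D3(BJ)/def2-SVP, whatever the level of its energy; a gap is called only where it is larger than 1.0 kcal/mol; the barriers are given in electronic energy, in the gas phase; both members' barriers are counted from the reactant at its lowest located minimum.

At B3LYP-D3(BJ)/def2-SVP, the 4-nitrophenyl member has a barrier of 45.9 kcal/mol and the fluoro member one of 53.8 kcal/mol: the 4-nitrophenyl member has the lower barrier, by 7.9 kcal/mol.

The barriers at ωB97M-V/def2-TZVP are 51.0 kcal/mol for the 4-nitrophenyl member and 58.8 kcal/mol for the fluoro member; between the two lies a gap of 7.8 kcal/mol, the 4-nitrophenyl member being the lower.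

The 4-nitrophenyl member's barrier moves by +5.1 kcal/mol from B3LYP-D3(BJ)/def2-SVP to ωB97M-V/def2-TZVP, the fluoro member's by +5.0 kcal/mol; with its sign, as the fluoro member's barrier less the 4-nitrophenyl member's, the gap reads +7.9 kcal/mol and then +7.8 kcal/mol: a move of 0.1 kcal/mol.

With 202 pairs of 216 reactions of this class counted, the median size of a barrier's move is 5.0 kcal/mol, that of a gap's move 0.6 kcal/mol; 1.2 kcal/mol or less is the move of eight gaps in ten; 144 of the pairs have a gap that is called at B3LYP-D3(BJ)/def2-SVP: at ωB97M-V/def2-TZVP the order is kept in 130 of these, turned round in none and too close to call in 14; this pair is one of those counted.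

Turning to a further pair of the class, the gap at B3LYP-D3(BJ)/def2-SVP carries over to ωB97M-V/def2-TZVP as it is, within 1.2 kcal/mol in eight cases of ten; a single barrier is another matter: its median move, 5.0 kcal/mol, is at least twice the gap's, 0.6 kcal/mol; these numbers leave aside how near either level comes to the truth.

For this pair the gap's move is 0.1 kcal/mol: within the 1.2 kcal/mol that covers eight cases of ten; and the order stands: the lower barrier is the 4-nitrophenyl member's at B3LYP-D3(BJ)/def2-SVP and at ωB97M-V/def2-TZVP.

How often such an estimate holds was counted on some computed cases of the class; for further cases it may hold less often.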